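The bonds in question belong to this step between a ketone and an iron pincer complex: `CO[C@H]1C[C:6](=[O:1])CC[C@@]1(O)C/C=C/c1ccccc1.[FeH2:9]<-1<-2(<-[C-]#[O+])<-[P:3](C(C)C)(CC[NH:4]2CC[P:7]1(C(C)C)C(C)C)C(C)C>>CO[C@H]1C[C@@H:6]([O-:1])CC[C@@]1(O)C/C=C/c1ccccc1.[FeH+:9]<-1<-2(<-[NH:4](CC[P:7]1(C(C)C)C(C)C)CC[P:3]2(C(C)C)C(C)C)<-[C-]#[O+]`. As drawn, C6-H9a forms, and Fe9-H9a breaks. What happens here is the shift of a hydride from a pincer complex of iron to a carbonyl group, as far as the ion pair. The ligands on Fe9 at the start include carbon monoxide and an amine pincer with two diisopropylphosphino arms, and the hydrides H9a and H9b sit on the same metal. Both geometries and energies were taken from a neural network potential, OrbMol v2. At the start the two drawn molecules form a single complex. The complex was taken as a singlet throughout.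

The forecaster saw the drawing, the kind of step, the method and a note on the starting form, and no number. In the forecaster's reading, the hydrides H9a and H9b stood opposite each other on the iron, which left H9a loose and strongly hydridic, and the electron-rich phosphine arms and amine added to this, offset only in part by the carbon monoxide acceptor. It reasoned that losing H9a would also relieve the strain between the hydrides and leave a cationic iron centre that H9b could support. It judged the ketone unhindered and unconjugated, only mildly activated by the methoxy and hydroxyl groups on the ring. The forecaster took the hydrogen bond from the amine proton H4 to O1 as the key stabilising contact, tightening as charge built on O1, in an outer-sphere transfer that needed no vacant site. The forecaster judged separating charge in the gas phase costly, yet it reasoned that the contact ion pair kept the charges together and that the ring hydroxyl perhaps helped, which pointed it to a low barrier and a product only slightly above the start. The saddle point was pictured as early to central on a flat surface, with C6 and H9a still well apart and the bond from iron to H9a stretched only modestly, the hydride remaining partly held by iron as it neared the carbon.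

The bonds that change come first. C6-H9a is 1.60 Å at the transition state, and Fe9-H9a stands at 1.67 Å at the transition state. The guess for C6-H9a in the transition state, 1.68 Å, came out 0.08 Å too long, and the guess for Fe9-H9a at the transition state, 1.65 Å, was 0.02 Å too short. At the saddle point O1···H4 measures 1.95 Å, and at the saddle point N4-H4 is 1.03 Å. O1-C6 reads 1.26 Å at the saddle. Fe9-H9b comes to 1.53 Å at the transition state, while at the saddle point Fe9-N4 stands at 2.07 Å. Fe9-P3 is 2.21 Å in the transition state, and at the transition state Fe9-P7 reads 2.20 Å. At the end H4 is still on N4 and holds O1, and the two ions lie together as a pair, and at the end H9a still bridges to Fe9, a contact that is not drawn. Bond lengths at the start and the end are left out, as too few were checked.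

OrbMol v2 aims to copy ωB97M-V/def2-TZVPD, and a small network taught at this level on like steps corrected its electronic energies. Electronic energies hold no zero-point energy, while a hydrogen moves in this step. The measure is gas-phase electronic energy, from the first minimum. The step requires a climb of 13.8 kcal/mol to the saddle point. A single arrangement and conformer of the partners was followed, and a lower one may exist. The guess for the barrier, 8.0 kcal/mol, proved 5.8 kcal/mol too low. Counted from the start, the final form is 11.1 kcal/mol higher, and the forecast of 3.0 kcal/mol for end minus start ended up 8.1 kcal/mol too low. One barrier of the step, forward or back, lies near the method's error.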